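I start from the frontier orbitals, and for that I name the two molecules. Partner A is `[CH2-:9]/[N+:8](C)=[CH:5]/[C:2](C)=O`, which bears C2, C5, N8 and C9, and partner B is `[CH:6]#[C:3]CC(F)(F)F`, which bears C3 and C6. Partner A has the HOMO of partner A at -5.2 eV at B3LYP-D3(BJ)/def2-SVP and the LUMO of partner A at -1.5 eV at B3LYP-D3(BJ)/def2-SVP. Partner B has the HOMO of partner B at -7.9 eV at B3LYP-D3(BJ)/def2-SVP and the LUMO of partner B at 0.5 eV at B3LYP-D3(BJ)/def2-SVP. Which partner gives electrons? I pair each HOMO with the other partner's LUMO. The gap from the HOMO of partner B to the LUMO of partner A at B3LYP-D3(BJ)/def2-SVP, 6.4 eV, is larger than the gap from the HOMO of partner A to the LUMO of partner B at B3LYP-D3(BJ)/def2-SVP, 5.7 eV.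

Now the drawing. The step as drawn is `C/[N+:8]([CH2-:9])=[CH:5]\[C:2](C)=O.FC(F)(F)C[C:3]#[CH:6]>>C[N:8]1[CH2:9][CH:6]=[C:3](CC(F)(F)F)[C@H:5]1[C:2](C)=O`. As drawn, from left to right, this step is a 1,3-dipolar cycloaddition of an azomethine ylide to an alkyne. Two bonds form, C5-C3 and C9-C6. The triple bond C3-C6 becomes a double bond, and the double bond C5-N8 becomes a single bond. The product ring holds five atoms: N8, C9, C6, C3 and C5. What sits on the reacting atoms? C5 carries an acetyl group through C2. C3 carries a trifluoroethyl group. C6 carries a hydrogen. C9 is a methylene end, and N8 bears a methyl group.

How long are the two new bonds at the transition state? The optimised structure has lengths of 2.54 Å for C5-C3 and 2.28 Å for C9-C6 at the transition state, with a single imaginary frequency of 346i cm-1. I fix my terms now: by bond order is meant the Wiberg bond order in the IAO basis, by charge the IAO charge, at B3LYP-D3(BJ)/def2-SVP. How far has each new bond come? C5-C3 has made 19% of its change in bond order at the transition state, and C9-C6 has made 29% of its change in bond order. The two forming bonds have made 24% of their change in bond order on average. This is an early transition state. Does the path pause anywhere? The path runs in one stage. How much charge has crossed between the partners at that point? Partner A has given up 0.10 e of charge at the transition state, and partner B has taken up 0.10 e of charge at the transition state.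

How high is the climb? What follows is free energy (low modes after Grimme, 1 atm) at ωB97M-V/def2-TZVP on geometries from B3LYP-D3(BJ)/def2-SVP in the gas phase, with each barrier counted from the separated molecules, wherever nothing else is named. The calculation gives an 18.0 kcal/mol barrier in free energy (low modes after Grimme, 1 atm) above the separated molecules at ωB97M-V/def2-TZVP//B3LYP-D3(BJ)/def2-SVP in the gas phase. Where does the step end? It ends with a -58.8 kcal/mol reaction energy in free energy (low modes after Grimme, 1 atm) between the separate, relaxed molecules of the two sides at ωB97M-V/def2-TZVP//B3LYP-D3(BJ)/def2-SVP in the gas phase.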